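`[CH:3]#[N+:6][NH-:1].C[C:8]#[C:2]C=O`

Two bonds have to be made here, C3-C2 and N1-C8, and nothing is broken outright. The partners are `[CH:3]#[N+:6][NH-:1]`, a three-atom chain running C3, N6, N1 with a formal plus on N6 and a formal minus on N1, and `C[C:8]#[C:2]C=O`, an alkyne whose C8 carries a methyl group and whose C2 carries the aldehyde group. The product is `C[c:8]1[nH:1][n:6][cH:3][c:2]1C=O`. The whole change reads `[CH:3]#[N+:6][NH-:1].C[C:8]#[C:2]C=O>>C[c:8]1[nH:1][n:6][cH:3][c:2]1C=O`.

Reading the drawings: the carbon end of the chain, C3, joins the alkyne carbon that bears the aldehyde. The nitrogen end, N1, which keeps its hydrogen, joins the alkyne carbon that bears the methyl group. With these two links the five atoms N1, N6, C3, C2 and C8 make up the ring of the product. The triple bonds drawn between C3 and N6 and between C2 and C8 are gone from the product drawing, and so are the formal charges.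

That leaves the things a drawing cannot tell. Where along the path does the top of the hill sit, and how high is it? How long are the two new bonds at that place? Do the two ends of the chain close on the alkyne one by one, or as a pair?

Two conventions are needed for what comes next. On energies, barriers are counted from the complex of the two partners; unless something else is named they are given in electronic energy, in the gas phase, at B3LYP-D3(BJ)/def2-SVP. On bonding, bond orders are Wiberg bond orders in the IAO basis.

Now walk the path from the reactant end. The place to stop at is the summit, and the things to look at there are the two gaps, C3 to C2 and N1 to C8. In the calculation, at 25% of the stretch of the path in which the bonds change the electronic energy at B3LYP-D3(BJ)/def2-SVP in the gas phase is 14.6 kcal/mol above the complex of the two partners, with C3-C2 at 2.40 Å (bond order 0.19), N1-C8 at 2.25 Å (0.25). At this place the reacting atoms form a ring of five atoms.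

The height of the hill is what decides whether a route is worth thinking about. The path's own figure is a barrier in electronic energy above the complex of the two partners at B3LYP-D3(BJ)/def2-SVP in the gas phase that comes to 14.6 kcal/mol. A second energy evaluation on the same geometry shows a barrier in electronic energy above the complex of the two partners at ωB97M-V/def2-TZVP//B3LYP-D3(BJ)/def2-SVP in the gas phase that comes to 13.7 kcal/mol.

Past the summit, keep the eye on the same two distances and their bond orders, and on where the energy now stands against the starting complex. A stop further toward the product end is useful for this. The computed path shows that at 76% of the stretch of the path in which the bonds change the electronic energy at B3LYP-D3(BJ)/def2-SVP in the gas phase is 37.5 kcal/mol below the complex of the two partners, with C3-C2 at 1.78 Å (bond order 0.90), N1-C8 at 1.67 Å (0.92).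

What remains open is the question of sequence for the carbon end and the nitrogen end of the chain. On that, the analysis of the bond orders says that along the path N1-C8 and C3-C2 change together.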